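Take `C1COC([C:5]2=[CH:8][CH:3]=[CH:1][C@H:7]2[SiH3:6])O1>>C1COC([C@@:5]2([SiH3:6])[CH:7]=[CH:1][CH:3]=[CH:8]2)O1`: which bonds change, and how far does the barrier of this step move between two kinds of calculation?

Si6-C5 has to form and Si6-C7 has to break. As drawn, from left to right, this step is a [1,5]-sigmatropic shift of a silyl group around a cyclopentadiene ring.

Start with the reactant. Its carbocycle is a five-membered ring of C5, C8, C3, C1 and C7, drawn with double bonds at C5-C8 and C3-C1. C7 is the one saturated atom of that ring. It carries a silyl group, whose silicon is Si6, and one hydrogen, and it is a stereocentre as drawn. C5 is the neighbour of C7 in the ring, and it carries no hydrogen. Its substituent is another five-membered ring, saturated, built from two oxygens and three carbons. That ring is attached through the carbon standing between the two oxygens, and this carbon bears one hydrogen. The other two carbons of the substituent link the oxygens as a two-carbon bridge. C8, C3 and C1 carry one hydrogen each.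

Four further bonds change in the same step. C5-C8 drops to a single bond, and so does C3-C1. C7-C1 rises to a double bond, and so does C8-C3. Si6 keeps its three hydrogens, and the substituent on C5 stays intact.

What is new in the product is the role of C5: it is now the saturated atom of the ring, bearing Si6 and the oxygen-flanked substituent. C7 now bears one hydrogen and nothing else beyond its ring neighbours.

Barriers from the reactant at its lowest located minimum, in electronic energy, in the gas phase, on geometries optimised at B3LYP-D3(BJ)/def2-SVP. This step's barrier reads 11.8 kcal/mol at M06-2X/def2-TZVP and 12.9 kcal/mol at ωB97M-V/def2-TZVP, a move by +1.1 kcal/mol. Over 212 steps of the class, computed alike, that change has a median of +1.0 kcal/mol; its middle eight tenths run from +0.7 kcal/mol to +1.1 kcal/mol: this step lies at the upper edge of that span. In eight of ten or more of these steps the class's median, added to the barrier at M06-2X/def2-TZVP, gave the barrier at ωB97M-V/def2-TZVP to within 0.3 kcal/mol: on a next step of the class computed alike allow for that much. Held against this step: the sum, 12.8 kcal/mol, lies 0.1 kcal/mol from the barrier at ωB97M-V/def2-TZVP, 12.9 kcal/mol: inside the allowance.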